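`Clc1ccccc1[C@@H:3]1[CH:7]=[CH:6][O:4]1>>Clc1ccccc1/[CH:3]=[CH:7]/[CH:6]=[O:4]`

`C[Si](C)(C)[C@H:3]1[CH:7]=[CH:6][O:4]1>>C[Si](C)(C)/[CH:3]=[CH:7]/[CH:6]=[O:4]`

The pair shown is made of two reactions of a single class: from left to right as drawn, a four-electron ring opening of a 2H-oxete each time.

The single change between the two structures is the group on C3: a 2-chlorophenyl group in the 2-chlorophenyl member, a trimethylsilyl group in the trimethylsilyl member. On the left-hand side of each reaction stands a four-membered ring of C3, O4, C6 and C7, with a double bond between C6 and C7 and a single bond from O4 to each of C3 and C6. C3 is the saturated ring carbon, and it bears the varied group and one hydrogen. On the right-hand side of each reaction stands an open chain, linked in the sequence C3, C7, C6, O4, with O4 at its end. In both reactions the O4-C3 bond breaks, and the four-membered ring is gone. The O4-C6 bond rises to a double bond, the C7-C3 bond rises to a double bond, and the C6-C7 bond drops to a single bond. The varied group stands on C3 on both sides, directly on an atom whose bonds change. The atom that joins it to C3 is a benzene ring carbon in the 2-chlorophenyl member and silicon in the trimethylsilyl member. The chlorine stands further off, on the ring carbon next to that benzene ring carbon.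

Either member's reaction energy is a difference between the reactant and the product, each at its lowest located minimum: right-hand side less left-hand side; the structures of reactants and products were optimised once, in the gas phase, and both media use them; lower means more negative or less positive, and a lower member is named only where the two differ by more than 1.0 kcal/mol; the level B3LYP-D3(BJ)/def2-SVP and electronic energy are common to the four reaction energies.

In the gas phase the reaction energy of the 2-chlorophenyl member is -32.4 kcal/mol and that of the trimethylsilyl member -30.5 kcal/mol; the difference comes to 1.9 kcal/mol, and the lower value belongs to the 2-chlorophenyl member.

For the reaction energy in a conductor-like polarizable continuum model of acetonitrile the calculation returns -34.6 kcal/mol for the 2-chlorophenyl member and -31.9 kcal/mol for the trimethylsilyl member; the 2-chlorophenyl member's reaction energy is the lower of the two, by 2.7 kcal/mol.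

Subtracting the 2-chlorophenyl member's reaction energy from the trimethylsilyl member's gives the energy of a formal exchange: the trimethylsilyl member's reaction forwards, the 2-chlorophenyl member's backwards.

Between the gas phase and the conductor-like model of acetonitrile the shifts in reaction energy are -2.2 kcal/mol for the 2-chlorophenyl member, -1.4 kcal/mol for the trimethylsilyl member: the difference goes from +1.9 kcal/mol to +2.7 kcal/mol, a change of 0.8 kcal/mol.

For 368 pairs from 264 reactions of the class, the median sizes are 1.0 kcal/mol for the shift of a reaction energy and 0.6 kcal/mol for the change of a difference; in eight pairs out of ten the change stays at 1.1 kcal/mol or less; a lower member is named in the gas phase in 303 pairs; in the conductor-like model of acetonitrile that member stays lower in 289, gives way in none, and the call is too close in 14; this pair was itself counted.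

If the pair is a new one of this class, the difference in the conductor-like model of acetonitrile can be put equal to the one in the gas phase, a rule that is off by 1.1 kcal/mol or less eight times out of ten; of the 303 ranked pairs the ranking survives in 289; the 0.6 kcal/mol of a difference compares with 1.0 kcal/mol for a reaction energy on its own: larger, though not double; whether the continuum model is right in itself, these counts do not say.

The rule, applied to this pair, misses by 0.8 kcal/mol, within the 1.1 kcal/mol allowed; and the 2-chlorophenyl member keeps the lower reaction energy from the gas phase to the conductor-like model of acetonitrile.

How often such an estimate holds was counted on some computed cases of the class; for further cases it may hold less often.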